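`C[C@H]1[C@H](C(=O)N(C)C)[C@@H:4]2[C:6](=O)[O:1][C@H:7]1[CH:2]=[CH:3]2`

A: Start with what sits where. C4 carries the lactone carbonyl carbon C6, and the ring carbon next to C4 bears the dimethylamide group. C7 carries the lactone oxygen O1, and the ring carbon next to C7 bears the methyl group. C2 and C3 are the alkene carbons linking C7 and C4.

B: And the step itself?

A: Drawn out, it is `C[C@H]1[C@H](C(=O)N(C)C)[C@@H:4]2[C:6](=O)[O:1][C@H:7]1[CH:2]=[CH:3]2>>O=[C:6]=[O:1].C[C@H]1[C@H](C(=O)N(C)C)[CH:4]=[CH:3][CH:2]=[CH:7]1`. The step drawn here, read from left to right, is a retro-Diels-Alder loss of carbon dioxide from the bicyclic adduct of a 2-pyrone and an alkene. C4-C6 breaks and C7-O1 breaks. C4-C3 rises to a double bond, C2-C7 rises to a double bond, O1-C6 rises to a double bond and C3-C2 drops to a single bond.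

B: What would a forecaster make of that from the structures alone?

A: The forecaster reasoned that the step would have a single transition state and no intermediate, so the path should run in one stage. The forecaster argued that stretching C7-O1 would put positive charge on an allyl fragment and negative charge on the departing oxygen. The carbonyl should stabilise that oxygen. C4-C6 should be less polarizable in either direction.

B: So which bond would move first?

A: The forecaster concluded that C7-O1 would lengthen first and that C4-C6 would follow. The forecaster judged that the bonds lost and the pi bonds gained would roughly balance, so the transition state should be central, with both bonds stretched and neither broken. The forecaster reasoned that the step would need heating, and it guessed a figure for the barrier on that ground.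

B: Then let us walk the path.

A: The level is B3LYP-D3(BJ)/def2-SVP in the gas phase and the energies are given in electronic energy, unless something else is named; a barrier is counted from the minimum at the reactant end of the path. By bond order is meant the Wiberg bond order in the IAO basis.

B: Where do C4-C6 and C7-O1 stand near the start of the stretch?

A: At 4% of the stretch of the path in which the bonds change the electronic energy at B3LYP-D3(BJ)/def2-SVP in the gas phase is 9.6 kcal/mol above the minimum at the reactant end of the path, with C4-C6 at 1.53 Å (bond order 0.92), C7-O1 at 1.64 Å (0.80).

B: Where does the transition state lie?

A: The transition state lies at 52% of the stretch of the path in which the bonds change. The blind forecast that the transition state would be central holds: judged by how far the bond changes have come at the transition state, 54% on average (under 40% early, over 60% late), the transition state is central; the per cent of the stretch says where it lies on the way, which is another measure.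

B: How high is it?

A: The climb comes out as a 38.4 kcal/mol barrier in electronic energy above the minimum at the reactant end of the path at ωB97M-V/def2-TZVP//B3LYP-D3(BJ)/def2-SVP in the gas phase. For the path itself the calculation has a 31.7 kcal/mol barrier in electronic energy above the minimum at the reactant end of the path at B3LYP-D3(BJ)/def2-SVP in the gas phase. The blind forecast of 33.0 kcal/mol for the barrier in electronic energy above the minimum at the reactant end of the path at B3LYP-D3(BJ)/def2-SVP in the gas phase came out 1.3 kcal/mol too high, which counts as a hit.

B: Do C4-C6 and C7-O1 change together or one after the other?

A: The blind forecast that C7-O1 would change before C4-C6 along the path holds: along the path C7-O1 changes before C4-C6. C7-O1 reaches half of its change at 39% of the stretch of the path in which the bonds change, and C4-C6 reaches half of its change at 60% of that stretch.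

B: And the shape of the path?

A: The blind forecast that the path would run in one stage holds: the path runs in one stage.

B: Where do C4-C6 and C7-O1 stand beyond the saddle?

A: At 77% of the stretch of the path in which the bonds change the electronic energy at B3LYP-D3(BJ)/def2-SVP in the gas phase is 23.1 kcal/mol above the minimum at the reactant end of the path, with C4-C6 at 2.10 Å (bond order 0.24), C7-O1 at 2.36 Å (0.07). The point at 77% of that stretch is not the path's end: its energy stands 33.3 kcal/mol above the minimum at the product end of the path. The step has a -10.2 kcal/mol reaction energy in electronic energy between the minima at the two ends of the path at B3LYP-D3(BJ)/def2-SVP in the gas phase.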